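`CS[c:8]1o[cH:6][cH:4][cH:2]1.CO/[CH:5]=[CH:9]/C#N>>CO[C@@H:5]1[C@H:6]2O[C@:8](SC)([CH:2]=[CH:4]2)[C@H:9]1C#N`

`CO[c:8]1o[cH:6][cH:4][cH:2]1.CO/[CH:5]=[CH:9]/C#N>>CO[C@@:8]12O[C@@H:6]([CH:4]=[CH:2]1)[C@@H:5](OC)[C@@H:9]2C#N`

As drawn, from left to right, either reaction is a Diels-Alder reaction.

The methylthio member carries a methylthio group on C8 of the furan, and the methoxy member carries a methoxy group at that position; this is the one change between the two reactions. In both members the furan is the diene: a five-membered ring of C8, C2, C4, C6 and one oxygen, with C8 and C6 as the two carbons bonded to that oxygen and with double bonds drawn at C8-C2 and C4-C6. The partner in both members is an alkene with its double bond at C5-C9, bearing a methoxy group on C5 and a cyano group on C9. Two bonds form, C8-C9 and C6-C5, and no bond breaks. C8-C2 drops to a single bond, C4-C6 drops to a single bond, C9-C5 drops to a single bond, and C2-C4 rises to a double bond. The varied group therefore sits directly on an atom that gains a bond, C8. Each product is bicyclic: a new six-membered carbocycle of C8, C2, C4, C6, C5 and C9, with the furan oxygen bridging C8 and C6.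

A barrier means, for both members, the height above the separated molecules; the kind of energy and the level stay the same throughout: electronic energy, at B3LYP-D3(BJ)/def2-SVP; one set of geometries, from the gas phase, serves both media; a gap is called only where it is larger than 1.0 kcal/mol.

In the gas phase the barrier is 20.7 kcal/mol for the methylthio member and 17.9 kcal/mol for the methoxy member: the two lie 2.8 kcal/mol apart, and the methoxy member has the lower barrier.

The methylthio member's barrier stands at 21.3 kcal/mol and the methoxy member's at 18.7 kcal/mol in a conductor-like polarizable continuum model of toluene; the methoxy member's is the lower by 2.6 kcal/mol.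

Between the gas phase and the conductor-like model of toluene the two barriers move by +0.6 kcal/mol (the methylthio member) and +0.8 kcal/mol (the methoxy member); taken as the methoxy member's barrier less the methylthio member's, the gap is -2.8 kcal/mol in the gas phase and -2.6 kcal/mol in the conductor-like model of toluene, a move of 0.2 kcal/mol.

With 3,493 pairs of 3,736 reactions of this class counted, the sizes of the moves have these medians: 0.4 kcal/mol for a barrier, 0.2 kcal/mol for a gap; for eight of ten gaps the move is 0.5 kcal/mol or less; of the 2,041 pairs whose gap is called in the gas phase, the order is kept in the conductor-like model of toluene by 1,891, turned round by none and too close to call for 150; this pair is among those counted.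

As for a further pair of this class, the estimate of the gap in the conductor-like model of toluene is the gap in the gas phase, to within 0.5 kcal/mol in eight cases of ten; the barriers themselves move at least twice as far: 0.4 kcal/mol in the median against 0.2 kcal/mol; what is counted is how the change of medium carries through a pair, not the error of the continuum model.

Here the gap moves by 0.2 kcal/mol and so lies within the 0.5 kcal/mol that eight of ten keep; and the order stands: the lower barrier is the methoxy member's in the gas phase and in the conductor-like model of toluene.

How often such an estimate holds was counted on some computed cases of the class; for further cases it may hold less often.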